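`[H]/N=[C:9](/N)[O:2]/[N:5]=C(/C)N`

The forecaster thought at once of a migration: the amidine carbon C9 would move from oxygen to the neighbouring nitrogen. The structures as drawn say what is meant. In the reactant `[H]/N=[C:9](/N)[O:2]/[N:5]=C(/C)N`, C9 carries an imino group and an amino group and is tied through O2 to N5, the nitrogen of a carbon-nitrogen double bond whose carbon bears a methyl group and an amino group. In the product `[H]/N=[C:9](N)\[N+:5](=C(/C)N)[O-:2]`, C9 is attached to N5, which now has a formal positive charge, and O2 remains on N5 with a formal negative charge. C9-N5 forms and C9-O2 breaks. The bond between N5 and O2 is drawn in both structures.

What would the saddle point look like? The forecaster pictured a tight arrangement of three atoms, and it reasoned that C9 would be partly bonded to O2 and to N5 at once. The forming bond was expected to be still long and the breaking bond to be clearly stretched. The forecaster concluded that the transition state would be central.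

How high would the climb be? The forecaster reasoned that the migrating carbon would have to give up much of its bond to oxygen in exchange for a bond to nitrogen that is not yet a proper one. It thought that the angles forced on the three atoms would add to the cost. The nitrogen substituents on C9 were expected to steady positive character at that carbon, and the forecaster judged that this should take something off the barrier. The forecaster argued that N5 would be a reasonable nucleophile. From these thoughts the forecaster inferred its values for the barrier and for the two distances.

Now the calculation, beginning with the geometry. The breaking bond starts with C9-O2 measuring 1.38 Å at the reactant end of the path, and the optimised saddle point has C9-O2 measuring 1.72 Å at the transition state. On this distance, the forecast of 1.85 Å for C9-O2 was 0.13 Å too long, which counts as a hit.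

The other changing bond is the one to nitrogen. At the saddle point the calculation finds C9-N5 measuring 1.64 Å, and the path ends with C9-N5 measuring 1.46 Å at the product end of the path. The blind forecast of 1.90 Å for C9-N5 at the transition state was 0.26 Å too long.

How far have the two bonds come in electronic terms? A word on definitions: the charges are IAO charges and the bond orders are of Wiberg's kind, in the IAO basis, at B3LYP-D3(BJ)/def2-SVP. The saddle point shows a bond order of 0.57 for C9-N5 at the transition state and a bond order of 0.44 for C9-O2. Counted as progress, C9-N5 has made 61% of its change in bond order, and C9-O2 has made 58% of its change in bond order. The computed structure also has a synchronicity of 0.97 at the transition state, and the path has a single stage. As to where the saddle point lies along the path, the blind forecast that the transition state would be central holds: the transition state is central.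

Where does the charge go on the way up? The oxygen begins as O2 with a charge of -0.30 e at the reactant end of the path and the nitrogen as N5 with a charge of -0.23 e. The saddle point has O2 with a charge of -0.49 e at the transition state and N5 with a charge of -0.08 e. For the migrating carbon the two values are C9 with a charge of 0.44 e at the reactant end of the path and C9 with a charge of 0.44 e at the transition state.

The energies remain, and they need a convention: the level is ωB97M-V/def2-TZVP//B3LYP-D3(BJ)/def2-SVP in the gas phase and the energies are given in electronic energy, unless something else is named; a barrier is counted from the minimum at the reactant end of the path. Across the step the calculation gives a reaction energy in electronic energy between the minima at the two ends of the path at ωB97M-V/def2-TZVP//B3LYP-D3(BJ)/def2-SVP in the gas phase that comes to 14.2 kcal/mol.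

What does the climb to the saddle point cost? Two other functionals were tried on the same geometries. One yields a barrier of 56.3 kcal/mol in electronic energy above the minimum at the reactant end of the path at B3LYP-D3(BJ)/def2-SVP in the gas phase. Another yields a barrier of 57.5 kcal/mol in electronic energy above the minimum at the reactant end of the path at M06-2X/def2-TZVP//B3LYP-D3(BJ)/def2-SVP in the gas phase. The reference treatment arrives at a barrier of 56.6 kcal/mol in electronic energy above the minimum at the reactant end of the path at ωB97M-V/def2-TZVP//B3LYP-D3(BJ)/def2-SVP in the gas phase. For this height, the blind forecast of 40.0 kcal/mol for the barrier in electronic energy above the minimum at the reactant end of the path at ωB97M-V/def2-TZVP//B3LYP-D3(BJ)/def2-SVP in the gas phase was 16.6 kcal/mol too low.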